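`O=c1o[c:9](-c2ccccc2)[cH:8][cH:5][cH:7]1.CS[C:1]#[CH:6]>>CS[C:1]1=[CH:6][C@@:9]2(c3ccccc3)OC(=O)[C@@H:7]1[CH:5]=[CH:8]2`

`O=c1o[c:9](C(F)(F)F)[cH:8][cH:5][cH:7]1.CS[C:1]#[CH:6]>>CS[C:1]1=[CH:6][C@@:9]2(C(F)(F)F)OC(=O)[C@@H:7]1[CH:5]=[CH:8]2`

As drawn, from left to right, either reaction is a Diels-Alder reaction of a 2-pyrone with an alkyne.

In the phenyl member and the trifluoromethyl member alike, the alkyne is the same small molecule: a methylthio group on C1, a hydrogen on C6, and a triple bond between those two carbons. The pyrone core is also common to both, a six-membered ring of five carbons and one oxygen, with a carbonyl group beside the ring oxygen. Ring carbon C7 stands next to the carbonyl carbon and C9 next to the ring oxygen, with C8 and C5 between them. The diene runs C7, C5, C8, C9, and its two ends are where the alkyne is taken up. Two bonds form: C7-C1 and C9-C6. No bond breaks as drawn. C7-C5 and C8-C9 drop to single bonds, C5-C8 rises to a double bond, and C1-C6 is a double bond in the product. The one change between the reactions is the group on C9: a phenyl ring in the phenyl member, a trifluoromethyl group in the trifluoromethyl member. It sits directly on a reacting atom, the one that takes on the new bond to C6. Each product is a bridged bicyclic lactone. The ring oxygen and the carbonyl carbon remain as a bridge linking C9 and C7.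

One set of geometries, from B3LYP-D3(BJ)/def2-SVP, serves both levels; either member's barrier starts from the separated molecules; which barrier is the lower is said only for gaps over 1.0 kcal/mol; the kind of energy and the medium stay the same throughout: electronic energy, in the gas phase.

The barriers at B3LYP-D3(BJ)/def2-SVP are 19.4 kcal/mol for the phenyl member and 14.4 kcal/mol for the trifluoromethyl member; between the two lies a gap of 5.0 kcal/mol, the trifluoromethyl member being the lower.

At ωB97M-V/def2-TZVP one finds a barrier of 23.5 kcal/mol for the phenyl member and of 21.9 kcal/mol for the trifluoromethyl member; between the two lies a gap of 1.6 kcal/mol, the trifluoromethyl member being the lower.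

The phenyl member's barrier moves by +4.1 kcal/mol from B3LYP-D3(BJ)/def2-SVP to ωB97M-V/def2-TZVP, the trifluoromethyl member's by +7.5 kcal/mol; the gap, the trifluoromethyl member's barrier less the phenyl member's, goes from -5.0 kcal/mol to -1.6 kcal/mol: a move of 3.4 kcal/mol.

Over 533 counted pairs, made of 315 reactions of this class, 4.6 kcal/mol is the median size of a barrier's move and 0.6 kcal/mol that of a gap's; eight of ten gaps move by 1.4 kcal/mol or less; where the gap is called at B3LYP-D3(BJ)/def2-SVP, in 344 pairs, the order holds at ωB97M-V/def2-TZVP in 251, turns in 14 and is too close to call in 79; the count holds this pair too.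

With a further pair of the class in view, carry the gap over from B3LYP-D3(BJ)/def2-SVP to ωB97M-V/def2-TZVP unchanged and allow 1.4 kcal/mol, which covers eight cases of ten; the barriers themselves move at least twice as far: 4.6 kcal/mol in the median against 0.6 kcal/mol; how true either level is lies outside these numbers.

The gap of this pair moves by 3.4 kcal/mol, which lies beyond the 1.4 kcal/mol of eight in ten; the trifluoromethyl member has the lower barrier at B3LYP-D3(BJ)/def2-SVP and at ωB97M-V/def2-TZVP alike: the order holds.

How often such an estimate holds was counted on some computed cases of the class; for further cases it may hold less often.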